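`CC(=O)Nc1c[cH:13][cH:5][cH:3][c:9]1[O:7][CH2:8][CH:11]=[CH2:10]`
`COC[c:1]1[c:9]([O:7][CH2:8][CH:11]=[CH2:10])[cH:3][cH:5][cH:13][cH:6]1`

How does exchanging the acetamido group for a methoxymethyl group on the ring of an allyl aryl ether change the barrier of its rearrangement?

Both reactants carry an allyl chain on O7, and O7 sits on the ring carbon C9. C9 has two ring neighbours: C3, which bears a hydrogen, and the carbon that bears the varied group. In the methoxymethyl member that carbon is C1. The varied group therefore stands next to C9 and on no atom where a bond forms or breaks.

The acetamido member reacts as `CC(=O)Nc1c[cH:13][cH:5][cH:3][c:9]1[O:7][CH2:8][CH:11]=[CH2:10]>>CC(=O)NC1=C[CH:13]=[CH:5][C@@H:3]([CH2:10][CH:11]=[CH2:8])[C:9]1=[O:7]`, and the methoxymethyl member as `COC[c:1]1[c:9]([O:7][CH2:8][CH:11]=[CH2:10])[cH:3][cH:5][cH:13][cH:6]1>>COC[C:1]1=[CH:6][CH:13]=[CH:5][C@@H:3]([CH2:10][CH:11]=[CH2:8])[C:9]1=[O:7]`. In both, C3-C10 forms and O7-C8 breaks, while C9-O7 and C8-C11 rise to double bonds and C11-C10 drops to a single bond. C3 then carries a hydrogen and the allyl chain, now attached through C10.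

The forecaster reasoned that the hydrogen on the amide nitrogen would make a weak contact with O7 in the reactant. It expected O7 to become a carbonyl-type oxygen with growing negative charge at the transition state. The forecaster argued that such an oxygen would accept that hydrogen much better than an ether oxygen and that the contact would favour the transition state over the reactant. The methoxymethyl group was thought to have no such hydrogen and to offer O7 nothing comparable. The forecaster expected the acetamido member to have the lower barrier and expected a gap arising mainly from that contact.

What follows is electronic energy at ωB97M-V/def2-TZVP on geometries from B3LYP-D3(BJ)/def2-SVP in the gas phase, with each barrier counted from the reactant at its lowest located minimum, wherever nothing else is named. On the ranking of the two members, the blind forecast that the acetamido member would have the lower barrier holds: the barrier in electronic energy above the reactant at its lowest located minimum at ωB97M-V/def2-TZVP//B3LYP-D3(BJ)/def2-SVP in the gas phase for the acetamido member, 36.0 kcal/mol, is lower than that for the methoxymethyl member, 39.8 kcal/mol. The blind forecast of 2.5 kcal/mol for the gap by which the acetamido member would lie below the other, both barriers taken in electronic energy above the reactant at its lowest located minimum at ωB97M-V/def2-TZVP//B3LYP-D3(BJ)/def2-SVP in the gas phase, came out 1.3 kcal/mol too small, which counts as a hit. Stated as a difference between the two members, the barrier in electronic energy above the reactant at its lowest located minimum at ωB97M-V/def2-TZVP//B3LYP-D3(BJ)/def2-SVP in the gas phase of the methoxymethyl member lies 3.8 kcal/mol above that of the acetamido member.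

The varied group stands next to C9, and O7 sits on C9. The bonds to ask about at each transition state are O7-C8 and then C3-C10. The bond orders are of Wiberg's kind, in the IAO basis, at B3LYP-D3(BJ)/def2-SVP. At the transition state of the acetamido member, C3-C10 is less advanced than O7-C8, and O7-C8 is further along than C3-C10 at the transition state of the methoxymethyl member. Setting the members side by side, the two members are about the same in the mean share of their change in bond order that the two forming and breaking bonds have made, the share of its change in bond order that C3-C10 has made, the share of its change in bond order that O7-C8 has made and the synchronicity, all at the transition state. As for its place along the path, the transition state is central in both members. At the product end of the step, the reaction energy in electronic energy between the reactant and the product, each at its lowest located minimum at ωB97M-V/def2-TZVP//B3LYP-D3(BJ)/def2-SVP in the gas phase for the acetamido member, 5.1 kcal/mol, is lower than that for the methoxymethyl member, 7.7 kcal/mol. Finally, the barrier in electronic energy above the reactant at its lowest located minimum at B3LYP-D3(BJ)/def2-SVP in the gas phase for the acetamido member, 29.4 kcal/mol, is lower than that for the methoxymethyl member, 33.4 kcal/mol.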